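`CC[B:6](CC)[CH2:9][C:5](C)=[O:8]>>CC[B:6](CC)[O:8][C:5](C)=[CH2:9]`

`CCC[B:6](CCC)[CH2:9][C:5](C)=[O:8]>>CCC[B:6](CCC)[O:8][C:5](C)=[CH2:9]`

Read from left to right, both reactions drawn here are of one class: each is a 1,3-shift of boron from carbon to oxygen in an alpha-boryl ketone.

The single change between the two structures is the pair of alkyl groups on boron: the ethyl member has two ethyl groups on B6, and the propyl member has two straight three-carbon propyl groups on B6. The rest of the drawing is the same in both. Each starting molecule is a methyl ketone with a boron on its other flank: C5 is the carbonyl carbon, double-bonded to O8 and carrying a methyl group, and C9 is a methylene carbon that links C5 to B6. In both reactions the B6-O8 bond forms and the B6-C9 bond breaks. In the same step, C5-O8 drops to a single bond and C9-C5 rises to a double bond. The varied group stands on B6 itself, one of the atoms whose bonds are made and broken, and it is bonded directly to neither C9 nor O8. No bond inside an ethyl or propyl group changes in the drawing. Each product is a boron enolate: O8 links B6 to C5, C5 keeps its methyl group, and C9 is a methylene end double-bonded to C5.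

For either member a barrier is the height above the reactant at its lowest located minimum; every barrier below is computed at B3LYP-D3(BJ)/def2-SVP in the gas phase; one set of geometries, from B3LYP-D3(BJ)/def2-SVP, serves both kinds of energy, and the harmonic frequencies come from there too; no lower barrier is named where the two lie within 1.0 kcal/mol; the free energies are for 298.15 K, each molecule taken as an ideal gas at 1 atm.

The ethyl member's barrier stands at 10.0 kcal/mol and the propyl member's at 10.1 kcal/mol in electronic energy, a gap of 0.1 kcal/mol: too close to call.

The barriers in free energy are 11.0 kcal/mol for the ethyl member and 9.1 kcal/mol for the propyl member; between the two lies a gap of 1.9 kcal/mol, the propyl member being the lower.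

The change from electronic energy to free energy moves the ethyl member's barrier by +1.0 kcal/mol and the propyl member's by -1.0 kcal/mol; the propyl member's barrier less the ethyl member's makes a gap of +0.1 kcal/mol before the change and of -1.9 kcal/mol after, a move of 2.0 kcal/mol.

Among 30 counted pairs that 35 reactions of the class form, a single barrier moves by a median of 1.4 kcal/mol, the gap of a pair by a median of 1.0 kcal/mol, signs left aside; eight of ten gaps stay within 2.0 kcal/mol; of the 23 pairs whose gap is called in electronic energy, the order in free energy is the same in 19, the reverse in none and too close to call in 4; this pair is among those counted.

Should a further pair of this class come up, the gap in electronic energy carries over to free energy as it is, within 2.0 kcal/mol in eight cases of ten; a single barrier moves further, though by less than twice as much: 1.4 kcal/mol in the median against 1.0 kcal/mol; the 2.0 kcal/mol comes from the spread of the gaps' moves and says nothing of the error of the harmonic treatment.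

Worked on this pair: a move of 2.0 kcal/mol, within the allowance of 2.0 kcal/mol; too close to call in electronic energy, the pair's order is called in free energy: the propyl member has the lower barrier.

How often such an estimate holds was counted on some computed cases of the class; for further cases it may hold less often.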